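Read the drawing, and take stock of what sits on the reacting atoms: `C/[N+:6]([O-:8])=[CH:7]/C1CC1.C/[CH:2]=[CH:4]/C=O>>C[N:6]1[O:8][C@@H:2](C)[C@H:4](C=O)[C@@H:7]1C1CC1`. C7 carries a cyclopropyl group and a hydrogen, and a double bond joins it to N6. N6 bears a methyl group and O8, with the positive formal charge on N6 and the negative one on O8. In the other partner, a double bond joins C2 and C4; C2 carries a methyl group and C4 carries the formyl group.

The step drawn here, read from left to right, is a 1,3-dipolar cycloaddition of a nitrone to an alkene.

Two bonds must form, C7-C4 and O8-C2. C7-N6 drops to a single bond, and so does C4-C2. The atoms N6, O8, C2, C4 and C7 then make up the five-membered ring of the product.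

What has to be known before a barrier means anything? Where the structures came from, to begin with. The saddle point, which is exo and has the formyl group s-trans to the reacting C2-C4 double bond, and the minima on both sides were optimised at B3LYP-D3(BJ)/def2-SVP; every other level named here is a single point on those structures. Two questions stay open. How high is the barrier at the level of the optimisation? And what number appears when the energy is taken at another level on the same set of structures?

Energies are given in electronic energy at B3LYP-D3(BJ)/def2-SVP in the gas phase and a barrier is counted from the separated molecules, unless something else is named.

The reference value for everything that comes next is a barrier of 6.0 kcal/mol in electronic energy above the separated molecules at B3LYP-D3(BJ)/def2-SVP in the gas phase. Now keep the basis set and take away the dispersion term: what remains? The calculation then has a barrier of 16.4 kcal/mol in electronic energy above the separated molecules at B3LYP/def2-SVP//B3LYP-D3(BJ)/def2-SVP in the gas phase. Change the basis set and restore the dispersion term: what is the barrier now? Single points yield a barrier of 5.9 kcal/mol in electronic energy above the separated molecules at B3LYP-D3(BJ)/6-31G(d)//B3LYP-D3(BJ)/def2-SVP in the gas phase. And with that basis set and the dispersion term gone? Here the value is a barrier of 16.2 kcal/mol in electronic energy above the separated molecules at B3LYP/6-31G(d)//B3LYP-D3(BJ)/def2-SVP in the gas phase. Two levels remain, each with another functional and another basis set. One of them comes out at a barrier of 9.0 kcal/mol in electronic energy above the separated molecules at M06-2X/6-311+G(d,p)//B3LYP-D3(BJ)/def2-SVP in the gas phase. The other comes out at a barrier of 10.5 kcal/mol in electronic energy above the separated molecules at ωB97M-V/def2-TZVP//B3LYP-D3(BJ)/def2-SVP in the gas phase.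

Does the energy of the whole step depend on the level as well? Taken between the two ends, the level of the optimisation has a reaction energy of -24.8 kcal/mol in electronic energy between the separate, relaxed molecules of the two sides at B3LYP-D3(BJ)/def2-SVP in the gas phase, and its counterpart with the dispersion term gone has a reaction energy of -15.1 kcal/mol in electronic energy between the separate, relaxed molecules of the two sides at B3LYP/def2-SVP//B3LYP-D3(BJ)/def2-SVP in the gas phase. The other basis set brings a reaction energy of -25.1 kcal/mol in electronic energy between the separate, relaxed molecules of the two sides at B3LYP-D3(BJ)/6-31G(d)//B3LYP-D3(BJ)/def2-SVP in the gas phase, and a reaction energy of -15.3 kcal/mol in electronic energy between the separate, relaxed molecules of the two sides at B3LYP/6-31G(d)//B3LYP-D3(BJ)/def2-SVP in the gas phase once the dispersion term is gone. The last two levels bring a reaction energy of -29.0 kcal/mol in electronic energy between the separate, relaxed molecules of the two sides at M06-2X/6-311+G(d,p)//B3LYP-D3(BJ)/def2-SVP in the gas phase and a reaction energy of -28.5 kcal/mol in electronic energy between the separate, relaxed molecules of the two sides at ωB97M-V/def2-TZVP//B3LYP-D3(BJ)/def2-SVP in the gas phase.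

A sceptic now wants each barrier set against the reference value, one change at a time. The dispersion term comes up for inspection: at B3LYP-D3(BJ)/def2-SVP, in electronic energy, the D3(BJ) dispersion term lowers the barrier, counted from the separated molecules, by 10.4 kcal/mol. Next is the change of basis set with the dispersion term kept: going from B3LYP-D3(BJ)/def2-SVP to B3LYP-D3(BJ)/6-31G(d)//B3LYP-D3(BJ)/def2-SVP, in electronic energy in the gas phase, moves the barrier, counted from the separated molecules, by 0.1 kcal/mol: the two values count as about the same. Then comes that basis set with the dispersion term gone: going from B3LYP-D3(BJ)/def2-SVP to B3LYP/6-31G(d)//B3LYP-D3(BJ)/def2-SVP, in electronic energy in the gas phase, raises the barrier, counted from the separated molecules, by 10.2 kcal/mol. That leaves the two levels with another functional and another basis set: going from B3LYP-D3(BJ)/def2-SVP to M06-2X/6-311+G(d,p)//B3LYP-D3(BJ)/def2-SVP, in electronic energy in the gas phase, raises the barrier, counted from the separated molecules, by 3.0 kcal/mol, and going from B3LYP-D3(BJ)/def2-SVP to ωB97M-V/def2-TZVP//B3LYP-D3(BJ)/def2-SVP, in electronic energy in the gas phase, raises the barrier, counted from the separated molecules, by 4.5 kcal/mol.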